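What sits on the atoms that will react? The five-membered ring `Cl[C:7]1=[CH:8]C[CH:5]=[CH:4]1` carries its chlorine on C7. C7 is double-bonded to C8, and the other double bond runs between C5 and C4. Between C8 and C5 lies the ring's methylene carbon. The aldehyde `C1COC([CH:2]=[O:9])O1` has its carbon C2 joined to a dioxolane ring and double-bonded to O9. C8 and C5 are the ring carbons that take up new bonds, and C2 and O9 are the atoms offered to them.

Which end of the aldehyde goes to which ring carbon? That choice makes the fork. In the para pairing, drawn for the exo path as `Cl[C:7]1=[CH:8]C[CH:5]=[CH:4]1.C1COC([CH:2]=[O:9])O1>>Cl[C:7]1=[CH:4][C@H:5]2C[C@@H:8]1[O:9][C@@H:2]2C1OCCO1`, C5-C2 forms and C8-O9 forms. In the meta pairing, drawn for the exo path as `Cl[C:7]1=[CH:8]C[CH:5]=[CH:4]1.C1COC([CH:2]=[O:9])O1>>Cl[C:7]1=[CH:4][C@@H:5]2C[C@H:8]1[C@@H:2](C1OCCO1)[O:9]2`, C8-C2 forms and C5-O9 forms. Each pairing comes as an endo and an exo path, which gives four paths from one pair of molecules. On each of them C2-O9, C7-C8 and C4-C5 drop to single bonds, and the bond between C4 and C7 rises to a double bond.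

What should one look for in these paths? From the structures one would expect the chlorine to enlarge the frontier coefficient at the neighbouring carbon C8. The forecaster reasoned that C8 would be the more nucleophilic end and that the electrophilic aldehyde carbon C2 should bond to it. The forecaster expected that both meta paths would lie below both para paths. The forecaster argued that the saturated dioxolane group would offer no conjugated system to the ring. The forecaster judged that endo should bring that group near the chlorinated carbon, and that exo should be the lower of each pair. The forecaster expected that the barriers would rise from exo meta through endo meta and exo para to endo para.

Energies are given in electronic energy at ωB97M-V/def2-TZVP//B3LYP-D3(BJ)/def2-SVP in the gas phase and a barrier is counted from the separated molecules, unless something else is named. As for the sequence of the four paths, the blind forecast that the barriers would rise in the order the exo meta path, the endo meta path, the exo para path and the endo para path does not hold: in rising order of the barrier in electronic energy above the separated molecules at ωB97M-V/def2-TZVP//B3LYP-D3(BJ)/def2-SVP in the gas phase: the endo meta path, 13.7 kcal/mol, and the exo meta path, 13.8 kcal/mol, and the endo para path, 14.5 kcal/mol, about the same; the exo para path, 16.5 kcal/mol.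

What do the transition states themselves look like? In all four the reacting atoms form a ring of six atoms. To compare the new bonds a measure is needed, and the bond orders are of Wiberg's kind, in the IAO basis, at B3LYP-D3(BJ)/def2-SVP. How far has each new bond come? C5-C2 has covered 54% of the way to its product bond order at the transition state of the exo para path, and C8-O9 has covered 32% of the way to its product bond order. Does the other pairing change those figures? C8-C2 has covered 56% of the way to its product bond order at the transition state of the exo meta path, and C5-O9 has covered 29% of the way to its product bond order. The endo paths need the same check. C8-C2 has covered 54% of the way to its product bond order at the transition state of the endo meta path, and C5-O9 has covered 29% of the way to its product bond order. C5-C2 has covered 53% of the way to its product bond order at the transition state of the endo para path, and C8-O9 has covered 32% of the way to its product bond order.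

One further figure for each path is the synchronicity. The exo paths show a synchronicity of 0.75 at the transition state of the exo para path and a synchronicity of 0.68 at the transition state of the exo meta path. The endo paths show a synchronicity of 0.70 at the transition state of the endo meta path and a synchronicity of 0.74 at the transition state of the endo para path. And where on the path do these saddle points stand? The transition state is central in all four paths.

Can the two meta paths be told apart by their barriers? The barrier in electronic energy above the separated molecules at ωB97M-V/def2-TZVP//B3LYP-D3(BJ)/def2-SVP in the gas phase of the exo meta path and that of the endo meta path lie 0.1 kcal/mol apart, which counts as about the same. The endo meta path and the exo meta path lie too close to name a winner. What of the endo para path beside its meta partner? The barrier in electronic energy above the separated molecules at ωB97M-V/def2-TZVP//B3LYP-D3(BJ)/def2-SVP in the gas phase of the endo meta path and that of the endo para path lie 0.8 kcal/mol apart, which counts as about the same. The exo para path needs its own comparison: the barrier in electronic energy above the separated molecules at ωB97M-V/def2-TZVP//B3LYP-D3(BJ)/def2-SVP in the gas phase of the exo para path lies 2.8 kcal/mol above that of the endo meta path.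

Do the four products differ in energy? In rising order of the reaction energy in electronic energy between the separate, relaxed molecules of the two sides at ωB97M-V/def2-TZVP//B3LYP-D3(BJ)/def2-SVP in the gas phase: the exo meta path, -17.4 kcal/mol, and the endo para path, -16.8 kcal/mol, and the exo para path, -16.8 kcal/mol, and the endo meta path, -16.5 kcal/mol, about the same.

How much of this hangs on the level of theory? One check lies in the energies at the level of the geometries. That level gives a barrier of 11.4 kcal/mol in electronic energy above the separated molecules at B3LYP-D3(BJ)/def2-SVP in the gas phase on the exo para path. Beside it stands a barrier of 8.3 kcal/mol in electronic energy above the separated molecules at B3LYP-D3(BJ)/def2-SVP in the gas phase on the exo meta path. Next comes a barrier of 8.6 kcal/mol in electronic energy above the separated molecules at B3LYP-D3(BJ)/def2-SVP in the gas phase on the endo meta path. The remaining path has a barrier of 9.1 kcal/mol in electronic energy above the separated molecules at B3LYP-D3(BJ)/def2-SVP in the gas phase on the endo para path.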